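`C[N+:6](C)([C@@H:7](c1ccccc1)[CH:9]=[CH2:4])[O-:1]`

In the reactant the nitrogen N6 carries two methyl groups and the oxygen O1, and the formal charges are positive on N6 and negative on O1. The remaining substituent on N6 is C7, a stereogenic carbon that also holds a phenyl group and a vinyl group, whose inner carbon is C9 and whose terminal methylene is C4. The step as drawn is `C[N+:6](C)([C@@H:7](c1ccccc1)[CH:9]=[CH2:4])[O-:1]>>C[N:6](C)[O:1][CH2:4]/[CH:9]=[CH:7]/c1ccccc1`.

As drawn, from left to right, this step is a [2,3]-Meisenheimer rearrangement of an allylic amine oxide.

Reading across the arrow, C4-O1 forms and C7-N6 breaks. C9-C7 rises to a double bond and C4-C9 drops to a single bond, and the phenyl group stays on C7. The saddle point and the minima on both sides were optimised at B3LYP-D3(BJ)/def2-SVP in gas phase, and each other level named here is a single point on those geometries. How high is the barrier at the level of the geometries? What does each single point give for this same saddle point, and what reaction energy goes with it?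

Energies are given in electronic energy at B3LYP-D3(BJ)/def2-SVP in the gas phase and a barrier is counted from the reactant at its lowest located minimum, unless something else is named. Between the amine oxide and the product stands a barrier that comes to 6.0 kcal/mol in electronic energy above the reactant at its lowest located minimum at B3LYP-D3(BJ)/def2-SVP in the gas phase. Taking the single points in turn, the calculation has a barrier that comes to 7.2 kcal/mol in electronic energy above the reactant at its lowest located minimum at B3LYP/6-31G(d)//B3LYP-D3(BJ)/def2-SVP in the gas phase. Next comes a barrier that comes to 9.7 kcal/mol in electronic energy above the reactant at its lowest located minimum at PBE0-D3(BJ)/def2-TZVP//B3LYP-D3(BJ)/def2-SVP in the gas phase. The third single point yields a barrier that comes to 15.1 kcal/mol in electronic energy above the reactant at its lowest located minimum at M06-2X/6-311+G(d,p)//B3LYP-D3(BJ)/def2-SVP in the gas phase. The fourth yields a barrier that comes to 15.5 kcal/mol in electronic energy above the reactant at its lowest located minimum at ωB97M-V/def2-TZVP//B3LYP-D3(BJ)/def2-SVP in the gas phase.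

Now the reaction energies, in the same sequence of levels. For the change from the amine oxide to the product, the geometries' own level has a reaction energy of -18.4 kcal/mol in electronic energy between the reactant and the product, each at its lowest located minimum at B3LYP-D3(BJ)/def2-SVP in the gas phase. The first single point yields a reaction energy of -22.6 kcal/mol in electronic energy between the reactant and the product, each at its lowest located minimum at B3LYP/6-31G(d)//B3LYP-D3(BJ)/def2-SVP in the gas phase. The second brings a reaction energy of -15.5 kcal/mol in electronic energy between the reactant and the product, each at its lowest located minimum at PBE0-D3(BJ)/def2-TZVP//B3LYP-D3(BJ)/def2-SVP in the gas phase. The third brings a reaction energy of -14.0 kcal/mol in electronic energy between the reactant and the product, each at its lowest located minimum at M06-2X/6-311+G(d,p)//B3LYP-D3(BJ)/def2-SVP in the gas phase. The fourth closes the series with a reaction energy of -14.3 kcal/mol in electronic energy between the reactant and the product, each at its lowest located minimum at ωB97M-V/def2-TZVP//B3LYP-D3(BJ)/def2-SVP in the gas phase.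

How far does each single point stand from the level of the geometries for this saddle point? Set against B3LYP-D3(BJ)/def2-SVP, B3LYP/6-31G(d)//B3LYP-D3(BJ)/def2-SVP raises the barrier, counted from the reactant at its lowest located minimum, by 1.2 kcal/mol; both barriers are in electronic energy in the gas phase. Next, set against B3LYP-D3(BJ)/def2-SVP, PBE0-D3(BJ)/def2-TZVP//B3LYP-D3(BJ)/def2-SVP raises the barrier, counted from the reactant at its lowest located minimum, by 3.7 kcal/mol; both barriers are in electronic energy in the gas phase. For the third single point, set against B3LYP-D3(BJ)/def2-SVP, M06-2X/6-311+G(d,p)//B3LYP-D3(BJ)/def2-SVP raises the barrier, counted from the reactant at its lowest located minimum, by 9.1 kcal/mol; both barriers are in electronic energy in the gas phase. Finally, set against B3LYP-D3(BJ)/def2-SVP, ωB97M-V/def2-TZVP//B3LYP-D3(BJ)/def2-SVP raises the barrier, counted from the reactant at its lowest located minimum, by 9.5 kcal/mol; both barriers are in electronic energy in the gas phase.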